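The bonds to be made and broken can be read from the reaction as drawn, `C[C:3](=O)[C@@:7]1(C)[CH:8]=[CH:1][C:6](c2ccc(C#N)cc2)=[CH:5]1>>C[C:3](=O)[C@@H:8]1[C:7](C)=[CH:5][C:6](c2ccc(C#N)cc2)=[CH:1]1`: C3-C8 forms and C3-C7 breaks. As drawn, from left to right, this step is a [1,5]-sigmatropic shift of an acyl group around a cyclopentadiene ring. The ring has five carbons: C7, C8, C1, C6 and C5. The acetyl group, attached through its carbonyl carbon C3, leaves C7, the ring carbon that also carries the methyl group, and arrives at the neighbouring ring carbon C8. The methyl group stays on C7, and the cyano-substituted phenyl ring stays on C6. The drawn double bonds of the ring change places: C8-C1 drops to a single bond and C6-C5 drops to a single bond, while C7-C5 rises to a double bond and C1-C6 rises to a double bond.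

The saddle point and the minima on both sides were optimised at B3LYP-D3(BJ)/def2-SVP, and each other level in this discussion is a single point on those geometries. How high is the saddle point between the two minima? What energy separates the two sides of the step? And how far do these numbers differ from level to level? What follows is electronic energy at B3LYP-D3(BJ)/def2-SVP in the gas phase wherever nothing else is named, with each barrier counted from the reactant at its lowest located minimum. For the climb to the saddle point, the calculation finds a barrier in electronic energy above the reactant at its lowest located minimum at B3LYP-D3(BJ)/def2-SVP in the gas phase that comes to 25.7 kcal/mol. Between the two sides of the step stands a reaction energy of -3.0 kcal/mol in electronic energy between the separate, relaxed molecules of the two sides at B3LYP-D3(BJ)/def2-SVP in the gas phase.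

What does a single point at M06-2X/6-31G(d) make of the same structures? It yields a barrier in electronic energy above the reactant at its lowest located minimum at M06-2X/6-31G(d)//B3LYP-D3(BJ)/def2-SVP in the gas phase that comes to 27.3 kcal/mol. For the two sides it yields a reaction energy of -2.4 kcal/mol in electronic energy between the separate, relaxed molecules of the two sides at M06-2X/6-31G(d)//B3LYP-D3(BJ)/def2-SVP in the gas phase. Set against B3LYP-D3(BJ)/def2-SVP, M06-2X/6-31G(d)//B3LYP-D3(BJ)/def2-SVP raises the barrier, counted from the reactant at its lowest located minimum, by 1.6 kcal/mol, both in electronic energy in the gas phase.

The remaining single point is at ωB97M-V/def2-TZVP. Here the saddle point comes out with a barrier in electronic energy above the reactant at its lowest located minimum at ωB97M-V/def2-TZVP//B3LYP-D3(BJ)/def2-SVP in the gas phase that comes to 28.6 kcal/mol. The two sides of the step are separated by a reaction energy of -2.5 kcal/mol in electronic energy between the separate, relaxed molecules of the two sides at ωB97M-V/def2-TZVP//B3LYP-D3(BJ)/def2-SVP in the gas phase. Set against B3LYP-D3(BJ)/def2-SVP, ωB97M-V/def2-TZVP//B3LYP-D3(BJ)/def2-SVP raises the barrier, counted from the reactant at its lowest located minimum, by 2.8 kcal/mol, both in electronic energy in the gas phase.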